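`COC(=O)[CH:6]=[N+:5]=[N-:3].NC(=O)[CH:7]=[CH2:2]`

Five atoms make up the ring in which everything happens here: C6, N5 and N3 from one partner, C2 and C7 from the other. The first partner is the diazo ester `COC(=O)[CH:6]=[N+:5]=[N-:3]`, where C6 carries the methyl ester group and a hydrogen, N5 is the middle nitrogen with the formal positive charge, and N3 is the end nitrogen with the formal negative charge. The second partner is the acrylamide `NC(=O)[CH:7]=[CH2:2]`, where C7 carries the amide group and C2 is the methylene end.

The product `COC(=O)[C@@H:6]1[N:5]=[N:3][CH2:2][C@H:7]1C(N)=O` tells which ends meet. C6-C7 forms, which puts the ester carbon next to the amide carbon. N3-C2 forms, which ties the end nitrogen to the methylene carbon. Inside the two partners, C6-N5 drops to a single bond, and C7-C2 drops to a single bond. The formal charges on the two nitrogens are gone in the product, and the two substituted carbons are now stereocentres side by side in a five-membered ring.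

That leaves the questions a chemist wants settled. Where do the four end atoms stand at the start of the stretch in which the bonds change, and what does it cost to be there? Do the carbon-carbon and the nitrogen-carbon bond change as a pair or one by one? Where on the way is the top, and how high is it?

Some conventions are needed for the walk: energies are given in electronic energy at B3LYP-D3(BJ)/def2-SVP in the gas phase, unless something else is named, and a barrier is counted from the complex of the two partners. Also, by bond order is meant the Wiberg bond order in the IAO basis, by charge the IAO charge.

Start at the reactant end and look at the two gaps between the partners. The calculation finds that at 1% of the stretch of the path in which the bonds change the electronic energy at B3LYP-D3(BJ)/def2-SVP in the gas phase is 9.5 kcal/mol above the complex of the two partners, with C6-C7 at 2.69 Å (bond order 0.04), N3-C2 at 2.58 Å (0.06).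

The thing to watch next is the same pair of gaps in the middle of the stretch, with both distances and both bond orders side by side. There, at 51% of that stretch the energy is 20.7 kcal/mol, with C6-C7 at 2.16 Å (bond order 0.43), N3-C2 at 2.05 Å (0.49).

Where is the top relative to these two points? In the computed path the transition state comes at 44% of the stretch of the path in which the bonds change. On the question of pair or sequence, along the path N3-C2 and C6-C7 change together.

What remains is the height of the hill. The geometry level itself yields a barrier of 21.3 kcal/mol in electronic energy above the complex of the two partners at B3LYP-D3(BJ)/def2-SVP in the gas phase. Recomputing the energy on the same structures yields a barrier of 22.8 kcal/mol in electronic energy above the complex of the two partners at ωB97M-V/def2-TZVP//B3LYP-D3(BJ)/def2-SVP in the gas phase.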